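`C[c:9]1[n:11][cH:2][cH:4][n:6][n:10]1.CC(C)[C:7](C)=[CH2:1]>>CC(C)[C@:7]1(C)[C@H:4]2[CH:2]=[N:11][C@:9](C)([N:10]=[N:6]2)[CH2:1]1`

`C[c:9]1[n:11][cH:2][cH:4][n:6][n:10]1.C[C:7](C)=[CH2:1]>>C[C@:9]12[N:11]=[CH:2][C@H:4]([N:6]=[N:10]1)[C:7](C)(C)[CH2:1]2`

The two reactions drawn here belong to one class: read from left to right, each is a Diels-Alder reaction of an azine with an alkene or allene.

Both the isopropyl member and the methyl member start from the same azine, a triazine whose six-membered ring holds N6, N10 and N11 beside C2, C4 and C9, with a methyl group on C9 and hydrogen on C2 and C4. N6 and N10 are neighbours, and C9 stands between N10 and N11. Each partner is an alkene with a methylene end, C1, double-bonded to C7, which carries two groups. In both reactions two bonds form, C9-C1 and C4-C7, and no bond breaks. C1-C7 drops to a single bond. In the ring, C9-N10, C9-N11, N6-C4 and C2-C4 drop to single bonds, while N10-N6 and N11-C2 rise to double bonds. The one group that is changed stands on C7, an atom that gains a bond: the isopropyl member has an isopropyl group there beside a methyl group, and the methyl member has a second methyl group in its place. Each product is a bicycle with C9 and C4 as bridgeheads, linked by three two-atom bridges: N10-N6, N11-C2 and C1-C7.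

No lower barrier is named where the two lie within 1.0 kcal/mol; both members' barriers are counted from the separated molecules; the barriers are told in electronic energy, in the gas phase; no structure is optimised anew for either level: the geometries are those of B3LYP-D3(BJ)/def2-SVP.

The barriers at B3LYP-D3(BJ)/def2-SVP are 18.7 kcal/mol for the isopropyl member and 17.6 kcal/mol for the methyl member; the gap is 1.1 kcal/mol, and the lower barrier is the methyl member's.

For the isopropyl member the barrier at ωB97M-V/def2-TZVP is 22.5 kcal/mol, for the methyl member it is 20.9 kcal/mol: the methyl member has the lower one, by 1.6 kcal/mol.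

The isopropyl member's barrier moves by +3.8 kcal/mol from B3LYP-D3(BJ)/def2-SVP to ωB97M-V/def2-TZVP, the methyl member's by +3.3 kcal/mol; with its sign, as the methyl member's barrier less the isopropyl member's, the gap reads -1.1 kcal/mol and then -1.6 kcal/mol: a move of 0.5 kcal/mol.

Over 406 counted pairs, made of 314 reactions of this class, the median size of a barrier's move is 4.0 kcal/mol, that of a gap's move 0.6 kcal/mol; 1.5 kcal/mol or less holds for eight of ten gaps; the order that is called at B3LYP-D3(BJ)/def2-SVP, in 254 pairs, stands at ωB97M-V/def2-TZVP in 202, is turned round in 7 and is too close to call in 45; the count holds this pair too.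

Should a further pair of this class come up, carry the gap over from B3LYP-D3(BJ)/def2-SVP to ωB97M-V/def2-TZVP unchanged and allow 1.5 kcal/mol, which covers eight cases of ten; against a gap's 0.6 kcal/mol, a barrier's own median move is 4.0 kcal/mol: twice as much or more; none of these numbers says how accurate either level is.

The gap of this pair moves by 0.5 kcal/mol, which lies within the 1.5 kcal/mol of eight in ten; the order of the two holds, with the methyl member the lower at B3LYP-D3(BJ)/def2-SVP as at ωB97M-V/def2-TZVP.

How often such an estimate holds was counted on some computed cases of the class; for further cases it may hold less often.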